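`CC(C)/[CH:1]=[N+:7](\C)[CH2-:2].Cl[C:3]#[CH:6]>>CC(C)[C@H:1]1[N:7](C)[CH2:2][CH:6]=[C:3]1Cl`

`CC(C)/[CH:1]=[N+:7](\C)[CH2-:2].Br[C:3]#[CH:6]>>CC(C)[C@@H:1]1[N:7](C)[CH2:2][CH:6]=[C:3]1Br`

The two reactions shown share their class: either one, taken from left to right as drawn, is a 1,3-dipolar cycloaddition of an azomethine ylide to an alkyne.

The single change between the two reactions is the halogen on C3: the chloro member carries a chlorine atom there, the bromo member a bromine atom. The products are drawn with opposite hands at C1, but the drawn hand is arbitrary: each reaction gives both mirror images of its product. The left-hand side of each reaction holds two separate molecules. One is the azomethine ylide, the same in both members: C1 bears an isopropyl group and is double-bonded to N7, which bears a methyl group and a formal positive charge; N7 is also bonded to C2, a methylene end with a formal negative charge. The other is an alkyne, with C3 triple-bonded to C6 and a hydrogen on C6. The right-hand side of each reaction holds one molecule, a five-membered ring of C1, C3, C6, C2 and N7. Two bonds form in it, C1-C3 and C2-C6. None of the bonds between these atoms is gone altogether: C1-N7 drops to a single bond, C3-C6 drops to a double bond, and the formal charges on N7 and C2 are gone. On both sides the halogen sits directly on an atom whose bonds change: on the left at one end of the triple bond, on the right on the ring carbon that carries the new C1-C3 bond.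

Either member's reaction energy is a difference between the separate, relaxed molecules of the two sides: right-hand side less left-hand side; the four reaction energies are electronic energies, computed for the gas phase; the structures of reactants and products were optimised once, at B3LYP-D3(BJ)/def2-SVP, and both levels use them; lower means further towards the negative; at 1.0 kcal/mol or less apart, two reaction energies are too close to call.

At B3LYP-D3(BJ)/def2-SVP the chloro member shows a reaction energy of -98.8 kcal/mol, the bromo member one of -97.7 kcal/mol: the chloro member is lower in reaction energy by 1.1 kcal/mol.

The reaction energies at ωB97M-V/def2-TZVP are -100.4 kcal/mol (the chloro member) and -99.5 kcal/mol (the bromo member); the two differ by 0.9 kcal/mol: too close to call.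

The difference, the bromo member's reaction energy less the chloro member's, is itself a reaction energy: that of a formal exchange, the bromo member's reaction run forwards and the chloro member's run backwards.

Between B3LYP-D3(BJ)/def2-SVP and ωB97M-V/def2-TZVP the shifts in reaction energy are -1.6 kcal/mol for the chloro member, -1.8 kcal/mol for the bromo member; the difference reads +1.1 kcal/mol at B3LYP-D3(BJ)/def2-SVP and +0.9 kcal/mol at ωB97M-V/def2-TZVP and so changes by 0.2 kcal/mol.

From 374 reactions of this class 545 pairs were formed and counted: the median shift of a reaction energy is 3.6 kcal/mol in size, the median change of a difference 0.8 kcal/mol; eight in ten differences change by 1.9 kcal/mol or less; ranking is possible at B3LYP-D3(BJ)/def2-SVP for 468 pairs: at ωB97M-V/def2-TZVP the ranking comes out the same in 447, opposite in none, too close to call in 21; that count includes this pair.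

For a pair of the class that was not counted, estimate the difference at ωB97M-V/def2-TZVP by the one at B3LYP-D3(BJ)/def2-SVP; eight times out of ten the two lie within 1.9 kcal/mol; in 447 of the 468 ranked pairs the lower member stays the same; one reaction energy alone shifts by 3.6 kcal/mol in the median, at least double the 0.8 kcal/mol of a difference; what is measured is the change of level, not the error of either level.

In this pair the difference changes by 0.2 kcal/mol, within the rule's 1.9 kcal/mol; at B3LYP-D3(BJ)/def2-SVP the lower reaction energy belongs to the chloro member; at ωB97M-V/def2-TZVP the call is too close.

How often such an estimate holds was counted on some computed cases of the class; for further cases it may hold less often.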